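Notes to self on the four-ring closure of `[H]/N=C(/NC)C(=C)C` to `[H]/N=C1\[C-](C)C[N@@H+]1C`. What the forecaster could see: the two drawn structures, the list of bonds that change, the method and the medium. What it could not see: any length, any bond order, any energy from the calculation.

Reading the drawings myself. The labelled reaction is `[H]/N=[C:2](\[C:4](C)=[CH2:7])[NH:5]C>>[H]/N=[C:2]1\[C-:4](C)[CH2:7][N@@H+:5]1C`. N5 carries a methyl group and a hydrogen and is bonded to C2, the carbon that also holds the imine nitrogen. C2 is bonded to C4, and C4 carries a methyl group and the terminal methylene C7. The new bond N5-C7 forms, so a ring of four atoms closes: N5, C2, C4, C7. No hydrogen moves. In the product as drawn, N5 has a formal positive charge and C4 a formal negative one. C4-C7 drops to a single bond.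

Now the forecast. The forecaster reasoned that the lone pair on N5 was already shared with the amidine unit, so that it should be a poor nucleophile. It thought that the terminal alkene carbon would offer no real pull on the nitrogen. The forecaster argued that a ring this small would force an awkward approach, and that the forming bond would have to get short before any bonding gain appeared. It reasoned that separated charges with nothing around to steady them should put the product high above the reactant. From all this the forecaster concluded that the barrier should be high. The forecaster inferred that the saddle point would look like the product, with the ring all but closed and the new bond expected at the length of a stretched single bond.

Then the calculation, geometry to begin with. At the saddle point it gives N5-C7 at 1.89 Å at the transition state, to be set against N5-C7 at 1.52 Å at the product end of the path. A convention note for the electronic quantities: bond orders are Wiberg bond orders in the IAO basis and charges are IAO charges, at B3LYP-D3(BJ)/def2-SVP. The calculation gives a bond order of 0.58 for N5-C7 at the transition state, and N5-C7 has made 62% of its change in bond order. Around the ring it gives a bond order of 1.28 for C4-C7, a bond order of 1.28 for C2-C4 and a bond order of 0.89 for N5-C2. For the charges on the two atoms that join, the calculation gives N5 with a charge of -0.34 e at the reactant end of the path and C7 with a charge of -0.29 e. The same two atoms appear as N5 with a charge of -0.20 e at the transition state and C7 with a charge of -0.11 e. As for the course of the path, the path has a single stage.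

Energies next, convention up front: the level is ωB97M-V/def2-TZVP//B3LYP-D3(BJ)/def2-SVP in the gas phase and the energies are given in electronic energy, unless something else is named; a barrier is counted from the minimum at the reactant end of the path. The calculation gives a barrier of 61.7 kcal/mol in electronic energy above the minimum at the reactant end of the path at ωB97M-V/def2-TZVP//B3LYP-D3(BJ)/def2-SVP in the gas phase. For the step as a whole it gives a reaction energy of 44.2 kcal/mol in electronic energy between the minima at the two ends of the path at ωB97M-V/def2-TZVP//B3LYP-D3(BJ)/def2-SVP in the gas phase.

Item by item. On the new bond's length: the blind forecast of 1.90 Å for N5-C7 at the transition state came out 0.01 Å too long, which counts as a hit. On the position of the saddle point: the blind forecast that the transition state would be late holds: the saddle point is late. On the barrier: the blind forecast of 50.0 kcal/mol for the barrier in electronic energy above the minimum at the reactant end of the path at ωB97M-V/def2-TZVP//B3LYP-D3(BJ)/def2-SVP in the gas phase came out 11.7 kcal/mol too low.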